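The drawing comes first: `[OH:1][C@H](C(OCCCC/C=C/CC)=O)CC.c1c[n+:4]([C:3](C(C)C)=O)ccc1N1CCCC1.[O-:9]C(=O)C(C)C>>C(=O)(OCCCC/C=C/CC)[C@@H]([O:1][C:3](=O)C(C)C)CC.CC(C)C(=O)[OH:9].c1c(N2CCCC2)cc[n:4]c1`. The substrate carries a secondary hydroxyl group, O1-H1, on the carbon next to its ester group. The isobutyryl pyrrolidinopyridinium holds the acyl carbon C3 on the ring nitrogen N4, which bears the positive charge. The isobutyrate carries its negative charge on O9. As drawn, the step is an acyl transfer from an acyl pyridinium ion to an alcohol, with a carboxylate taking the proton. Reading across the arrow, O1-C3 forms and H1-O9 forms, while C3-N4 breaks and O1-H1 breaks.

The forecaster was given the drawings, the changing bonds, the method and what was asked, but no number. It reasoned that the three partners would begin pre-assembled as a tight ion pair, so no cost of association should appear in the barrier. The forecaster expected the main costs to lie in giving up part of the ion-pair attraction and in bending the acyl group towards a tetrahedral shape. It reasoned that pushing past the isopropyl branch on C3 and the branched alcohol would add to that. The forecaster thought that the reactive acyl group and the help of the base should keep the barrier in check.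

For the breaking bond, the forecaster argued that the pyrrolidino group would make the pyridine a poorer leaving group, so C3-N4 should remain in place at the saddle point. It expected a nearly tetrahedral carbonyl carbon there, with this bond appreciably stretched. For the proton, the forecaster reasoned that an alkoxide would be a stronger base than a carboxylate, so the proton could move fully only once O1 had bonded substantially to C3. It also expected the charged carboxylate to pull hard, with the proton closer to O9 than to O1 in the transition structure and H1-O9 stretched but largely formed.

The origin of the energies and structures is OrbMol v2, a neural network potential. The potential imitates ωB97M-V/def2-TZVPD. A small network taught on like steps at the potential's target DFT level adjusted the electronic energies and left the geometries unchanged. Values are gas-phase electronic energy, measured from the minimum on the reactant side; at the reactant end the molecules lie together as one complex. The step costs a barrier of 14.1 kcal/mol, and the blind forecast of 11.0 kcal/mol for the barrier turned out 3.1 kcal/mol too low. Across the whole step the calculation finds a -14.5 kcal/mol reaction energy, between the minima at either end, the products staying together as one complex. Just one starting arrangement and conformer of the partners was followed.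

Now the bonds themselves. The Wiberg bond orders stem from GFN2-xTB. On the attacking side, the saddle point has O1-C3 of length 1.91 Å at the saddle point and O1-C3 with a bond order of 0.37. The ester product shows O1-C3 measuring 1.36 Å at the path's end. The alcohol's own bond appears as O1-H1 measuring 1.00 Å in the path's first minimum. Its picture at the saddle point is O1-H1 measuring 1.26 Å in the transition structure and O1-H1 with a bond order of 0.34.

On the side of the leaving pyridine, the calculation gives a C3-N4 distance of 1.46 Å at the path's start. The saddle point shows C3-N4 at 1.55 Å. The guess of 1.72 Å for C3-N4 was 0.17 Å too long. The same structure carries C3-N4 with a bond order of 0.81.

That leaves the carboxylate oxygen, which takes the proton. The acid product has an H1-O9 length of 0.98 Å at the product end. The saddle point has H1-O9 with a bond order of 0.49 at the transition state and H1-O9 measuring 1.16 Å at the saddle. The forecast of 1.12 Å for H1-O9 proved 0.04 Å too short. Zero-point energy is not part of the electronic energies, while a hydrogen moves in this step. At the end of this path the pyridine has left the carbon; a shallow tetrahedral adduct on the way is not ruled out at the reference level.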